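Chloro member: `COc1ccc([CH:4]=[N+:2]=[N-:9])cc1.Cl[C:6]#[CH:1]>>COc1ccc([C@@H:4]2[N:2]=[N:9][C:6](Cl)=[CH:1]2)cc1`

Methyl member: `COc1ccc([CH:4]=[N+:2]=[N-:9])cc1.C[C:6]#[CH:1]>>COc1ccc([C@H:4]2[N:2]=[N:9][C:6](C)=[CH:1]2)cc1`

The two reactions shown share their class: either one, taken from left to right as drawn, is a 1,3-dipolar cycloaddition of a diazo compound to an alkyne.

One change separates the two drawings: the chloro member has a chlorine atom on C6, and the methyl member has a methyl group there. Left-hand side, in each member: two separate molecules. One is the diazo compound, with a methoxyphenyl ring on C4, then the chain C4, N2, N9, a formal plus charge on N2 and a formal minus charge on N9. The other is the alkyne, with C1 carrying a hydrogen and joined to C6 by a triple bond. Right-hand side, in each member: one neutral molecule, a five-membered ring running C4, N2, N9, C6, C1 and back to C4. The ring has two bonds that the left-hand side lacks: C4-C1 and N9-C6. C4-N2 drops to a single bond. The triple bond C1-C6 is gone, and a double bond stands between those atoms on the right. The two formal charges are gone as well. The changed group sits directly on an atom whose bonds change. On the left, C6 holds it at one end of the triple bond. On the right, C6 holds it in the ring, between N9 and C1.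

Right-hand side less left-hand side, taken between the separate, relaxed molecules of the two sides: that is either member's reaction energy; neither the kind of energy nor the medium changes: each number is an electronic reaction energy in the gas phase; a difference of 1.0 kcal/mol or less is too close to call; above that, the lower reaction energy is the more negative or less positive one; structures are not part of the comparison: reactants and products are those optimised at B3LYP-D3(BJ)/def2-SVP for both levels.

The reaction energies at M06-2X/def2-TZVP are -53.1 kcal/mol (the chloro member) and -47.8 kcal/mol (the methyl member): the chloro member is lower in reaction energy by 5.3 kcal/mol.

The chloro member's reaction energy at ωB97M-V/def2-TZVP amounts to -59.4 kcal/mol, the methyl member's to -53.6 kcal/mol; the two differ by 5.8 kcal/mol, with the chloro member the lower.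

Run the methyl member's reaction forwards and the chloro member's backwards, on paper: the energy of that exchange is the methyl member's reaction energy less the chloro member's.

On going from M06-2X/def2-TZVP to ωB97M-V/def2-TZVP the reaction energy of the chloro member shifts by -6.3 kcal/mol, the one of the methyl member by -5.8 kcal/mol; that takes the difference from +5.3 kcal/mol to +5.8 kcal/mol: a change of 0.5 kcal/mol.

For 566 counted pairs from 491 reactions of the class, the median sizes are 5.2 kcal/mol for the shift of a reaction energy and 0.4 kcal/mol for the change of a difference; in eight pairs out of ten the change stays at 0.7 kcal/mol or less; of 446 pairs with a lower member at M06-2X/def2-TZVP, that member is still the lower at ωB97M-V/def2-TZVP in 436, the other one in none, and the call is too close in 10; this pair is one of the pairs counted for the class.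

For a pair of the class that was not counted, the difference at M06-2X/def2-TZVP serves as the estimate at ωB97M-V/def2-TZVP, to within 0.7 kcal/mol eight times out of ten; of the 446 ranked pairs the ranking survives in 436; a difference changes by 0.4 kcal/mol in the median, a reaction energy on its own shifts by 5.2 kcal/mol: at least twice as much; agreement between the two settings is counted; the accuracy of either level is a separate matter.

In this pair the difference changes by 0.5 kcal/mol, within the rule's 0.7 kcal/mol; and the chloro member keeps the lower reaction energy from M06-2X/def2-TZVP to ωB97M-V/def2-TZVP.

How often such an estimate holds was counted on some computed cases of the class; for further cases it may hold less often.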